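I start from the drawing: `Clc1ccc([C:4]([C:7]2=[C:2]([CH3:3])CCC2)=[O:9])cc1>>Clc1ccc(/[C:4](=[C:7]2\CCC[C:2]2=[CH2:3])[OH:9])cc1`. C2 and C7 are the two alkene carbons of a five-membered ring. C2 carries the methyl carbon C3, and C3 holds H3. C7 carries the carbonyl carbon C4. C4 holds O9 and the chlorophenyl ring. So H3 has to leave C3 and land on O9. H3-C3 breaks and H3-O9 forms. C3-C2 rises to a double bond, and so does C7-C4. C2-C7 drops to a single bond, and so does C4-O9.

As drawn, from left to right, this step is a [1,5] sigmatropic shift of hydrogen from a methyl group, cis to the carbonyl group, to the oxygen of an enone or enal, giving a dienol.

What should this cost, going by the structures alone? The forecaster mistook the methyl carbon, which is allylic, for an unactivated one, and so reasoned that a hydrogen there would push the barrier up. It thought the oxygen acceptor should pull the barrier down somewhat, compared with an all-carbon analogue. It expected conjugation of the developing enol with the chlorophenyl ring to help as well. The forecaster judged that the product should lie uphill of the ketone. It reasoned that a carbon-oxygen double bond should be stronger than a carbon-carbon double bond, and that the ketone would give up its conjugation with the ring alkene and the aryl group. It expected the extended conjugation of the dienol to win back part of that cost.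

Now I commit to numbers. Unless something else is named, an energy here is an electronic energy at ωB97M-V/def2-TZVP on geometries from B3LYP-D3(BJ)/def2-SVP in the gas phase and a barrier is counted from the reactant at its lowest located minimum. The saddle point stands at a barrier of 31.9 kcal/mol above the reactant at its lowest located minimum, in electronic energy at ωB97M-V/def2-TZVP//B3LYP-D3(BJ)/def2-SVP in the gas phase. The blind forecast of 39.0 kcal/mol for the barrier in electronic energy above the reactant at its lowest located minimum at ωB97M-V/def2-TZVP//B3LYP-D3(BJ)/def2-SVP in the gas phase lies 7.1 kcal/mol over the calculated value.

I keep the same saddle point and change the kind of energy, one move at a time. I take zero-point energy on board and write down a barrier of 29.1 kcal/mol above the reactant at its lowest located minimum, in electronic energy with zero-point energy at ωB97M-V/def2-TZVP//B3LYP-D3(BJ)/def2-SVP in the gas phase. Enthalpy comes next, and I note a barrier of 28.4 kcal/mol above the reactant at its lowest located minimum, in enthalpy at ωB97M-V/def2-TZVP//B3LYP-D3(BJ)/def2-SVP in the gas phase. Free energy is my next stop, with a barrier of 30.1 kcal/mol above the reactant at its lowest located minimum, in free energy (harmonic, 1 atm) at ωB97M-V/def2-TZVP//B3LYP-D3(BJ)/def2-SVP in the gas phase. The low modes get their own treatment, which leaves me with a barrier of 29.9 kcal/mol above the reactant at its lowest located minimum, in free energy (low modes after Grimme, 1 atm) at ωB97M-V/def2-TZVP//B3LYP-D3(BJ)/def2-SVP in the gas phase.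

One choice remains, the standard state. A standard state says at which pressure or concentration a free energy is counted: a gas is referred to a fixed pressure, a dissolved species to a fixed concentration. On the molar footing I note a barrier of 30.1 kcal/mol above the reactant at its lowest located minimum, in free energy (harmonic, 1 M) at ωB97M-V/def2-TZVP//B3LYP-D3(BJ)/def2-SVP in the gas phase. With the low modes treated as before, I note a barrier of 29.9 kcal/mol above the reactant at its lowest located minimum, in free energy (low modes after Grimme, 1 M) at ωB97M-V/def2-TZVP//B3LYP-D3(BJ)/def2-SVP in the gas phase.

Where does the step lead? The path carries a reaction energy of 11.3 kcal/mol between the minima at the two ends of the path, in electronic energy at B3LYP-D3(BJ)/def2-SVP in the gas phase. The path also carries a reaction energy of 11.8 kcal/mol between the minima at the two ends of the path, in electronic energy at ωB97M-V/def2-TZVP//B3LYP-D3(BJ)/def2-SVP in the gas phase. The two species show a reaction energy of 13.1 kcal/mol between the reactant and the product, each at its lowest located minimum, in electronic energy at ωB97M-V/def2-TZVP//B3LYP-D3(BJ)/def2-SVP in the gas phase. The blind forecast of 11.0 kcal/mol for the reaction energy in electronic energy between the reactant and the product, each at its lowest located minimum at ωB97M-V/def2-TZVP//B3LYP-D3(BJ)/def2-SVP in the gas phase lies 2.1 kcal/mol under the calculated value.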